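Notes to self on this one. First thought on seeing `[N-:7]=[N+:8]=[O:6].CCO[CH:4]=[C:5](C)C>>CCO[C@H:4]1[N:7]=[N:8][O:6][C:5]1(C)C`: the forecaster pictured a weak, rather inert dipole meeting an alkene that carries an ethoxy group on C4. The step drawn here, read from left to right, is a 1,3-dipolar cycloaddition of nitrous oxide to an alkene. Partner A is `[N-:7]=[N+:8]=[O:6]`, which bears O6, N7 and N8, and partner B is `CCO[CH:4]=[C:5](C)C`, which bears C4 and C5.

Reading the drawing first: O6 ends up bonded to C5 and N7 to C4, so a five-membered ring closes. O6-N8 and C5-C4 each drop to a single bond.

Now the reasoning from the structures. The forecaster reasoned that the dipole would act as an electrophile, with its low-lying empty orbital polarized toward the oxygen end, but it was probably mistaken about the polarization, as in nitrous oxide that orbital is larger on the terminal nitrogen than on the oxygen. The ethoxy group should push electron density onto C5, and that carbon should be the nucleophilic one. The forecaster concluded that O6-C5 would be the shorter forming bond at the transition state, and it reasoned that N7-C4 would stay clearly longer since, on its picture of the empty orbital, the charge-transfer interaction should sit on the oxygen end. The two methyl groups on C5 should help the alkene donate, and the forecaster judged that they would lower the barrier on balance. The forecaster argued that the dipole's reluctance would still make the step costly, even with a good donor partner. It concluded that the transition state would be central, with both new bonds partly made and the carbon-carbon double bond partly lost.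

Now the calculation. The path has a single stage. Its saddle point carries a single imaginary frequency of 440i cm-1.

Geometry comes next, starting at the oxygen end, where the optimised structure has O6-C5 measuring 2.11 Å at the transition state. The forecast of 2.02 Å for O6-C5 came out 0.09 Å too short, which counts as a hit.

At the nitrogen end the same structure has N7-C4 measuring 2.06 Å. The forecast of 2.35 Å for N7-C4 came out 0.29 Å too long.

For scale, the path ends with O6-C5 measuring 1.46 Å at the product end of the path and N7-C4 measuring 1.49 Å. As for the motion across the saddle point, O6-C5 makes up 47% of the stretching of the two forming bonds in the imaginary mode, and N7-C4 makes up 53% of the stretching of the two forming bonds in the imaginary mode.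

Bond orders are the next thing to look at. By bond order is meant the Wiberg bond order in the IAO basis, by charge the IAO charge, at B3LYP-D3(BJ)/def2-SVP. The saddle point has O6-C5 with a bond order of 0.30 at the transition state and N7-C4 with a bond order of 0.40. The old bonds stand at O6-N8 with a bond order of 1.38, C5-C4 with a bond order of 1.38 and N7-N8 with a bond order of 2.06. In terms of progress, O6-C5 has made 34% of its change in bond order, and N7-C4 has made 43% of its change in bond order. On average the two forming bonds stand at 38% of their change in bond order, with a synchronicity of 0.88 at the transition state. The blind forecast that the transition state would be central does not hold: this is an early transition state.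

Energies last. The setting, unless another is named: electronic energy, B3LYP-D3(BJ)/def2-TZVP//B3LYP-D3(BJ)/def2-SVP, the gas phase, with a barrier measured from the complex of the two partners. Splitting the transition state into its two partners, the 36.6 kcal/mol of electronic energy to distort partner A, the 11.4 kcal/mol of electronic energy to distort partner B and the electronic interaction energy of -24.6 kcal/mol between them add up to the barrier of 23.4 kcal/mol in electronic energy above the separated molecules at B3LYP-D3(BJ)/def2-SVP in the gas phase. Across the whole step the calculation puts a -0.7 kcal/mol reaction energy at B3LYP-D3(BJ)/def2-TZVP//B3LYP-D3(BJ)/def2-SVP in the gas phase, in electronic energy, between the minima at the two ends of the path. For the climb itself the calculation gives a 30.2 kcal/mol barrier at B3LYP-D3(BJ)/def2-TZVP//B3LYP-D3(BJ)/def2-SVP in the gas phase, in electronic energy, above the complex of the two partners. The blind forecast of 22.0 kcal/mol for the barrier in electronic energy above the complex of the two partners at B3LYP-D3(BJ)/def2-TZVP//B3LYP-D3(BJ)/def2-SVP in the gas phase came out 8.2 kcal/mol too low. With the geometries unchanged, a better level, ωB97M-V/def2-TZVP, gives this step a barrier of 33.1 kcal/mol above the complex of the two partners and a reaction energy of -10.1 kcal/mol.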